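Take a look at the reaction as drawn, class: `c1cc(/C=C/C(O[C@@H]2C[C:8]([C@H](O)[C@@H](O)[C@H]2O)O)=O)cc(O)c1O.[CH:4](=[CH2:5])C#N>>[C@@H]1(O)[C@H]([C@@H](O)[C@H](OC(=O)/C=C/c2cc(c(cc2)O)O)C[C@@:8]1(O)[CH2:5][CH:4]C#N)O`. What sits on the reacting atoms? You can read that off directly. C8 is a ring carbon of the substrate and carries a hydroxyl group. One of its ring neighbours bears a hydroxyl group too; the other is a methylene carbon, and the ester group stands on the ring carbon beyond that methylene. In the acrylonitrile, C4 bears the cyano group, and C5 is the methylene end of the alkene.

The change drawn is an addition of a carbon radical to an alkene that bears an acceptor group.

Which bonds change? C8-C5 forms, and no bond is drawn as breaking. C5-C4 falls to a single bond. The unpaired electron is drawn on C8 in the substrate and on C4 in the product.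

That leaves you with some open questions. How close do C8 and C5 come at the saddle point? And does C5-C4 there look like the alkene bond or like the single bond? The optimised structure shows C8-C5 measuring 2.34 Å at the saddle point, with a C5-C4 separation of 1.35 Å in the transition state. What do you compare that with? On the reactant side, the acrylonitrile has C5-C4 of length 1.33 Å at the start of the path. The other side of the step shows C8-C5 of length 1.55 Å at the product end of the path, next to C5-C4 measuring 1.49 Å at the product end.

Now, what does it cost to reach that transition state? For the energies, note that the zero is the complex of the two partners, in gas-phase electronic energy. Energies and geometries were produced by a neural network potential, OrbMol v2. The step has a barrier of 5.8 kcal/mol. And how do the two sides of the step compare? For the whole step you get a reaction energy that comes to -23.7 kcal/mol from the first minimum to the last. The start is one located arrangement of the partners, in one conformer, which need not be the lowest. The potential imitates ωB97M-V with def2-TZVPD.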